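In `O=[C:2]=[C:1](F)F.CC(C)(C(F)(F)F)[C:6]#[CH:9]>>CC(C)(C(F)(F)F)[C:6]1=[CH:9][C:1](F)(F)[C:2]1=O` two bonds have to be made, C1-C9 and C2-C6, while C1-C2 drops to a single bond and C6-C9 drops to a double bond. The step drawn here, read from left to right, is a [2+2] cycloaddition of a ketene with an alkyne to a cyclobutenone. The ketene `O=[C:2]=[C:1](F)F` is a chain of oxygen, C2 and C1: C2 carries only its double bonds to oxygen and to C1, and C1 carries two fluorine atoms. The alkyne `[CH:9]#[C:6]C(C)(C)C(F)(F)F` is terminal. Its C9 carries one hydrogen atom, and its C6 carries a quaternary carbon with two methyl groups and a trifluoromethyl group. The product `CC(C)([C:6]1=[CH:9][C:1](F)(F)[C:2]1=O)C(F)(F)F` has a new four-membered ring of C1, C2, C6 and C9: C1 is now a saturated carbon bearing two fluorine atoms, C2 a ring ketone carbon, C9 a vinylic carbon with its hydrogen atom, and C6 a vinylic carbon with the quaternary substituent. Electronic energies in the gas phase, barriers from the separated molecules; both levels on geometries from B3LYP-D3(BJ)/def2-SVP. The barrier of this step: 9.7 kcal/mol at B3LYP/def2-SVP; 3.0 kcal/mol at B3LYP-D3(BJ)/def2-SVP; the move, -6.7 kcal/mol. The median move among 102 steps of its class computed alike is -6.8 kcal/mol; eight of ten are found in the span from -9.3 kcal/mol to -4.7 kcal/mol: this step lies inside that span. What carries over to a next step computed alike is the barrier at B3LYP/def2-SVP plus the class's median, with an allowance of 2.5 kcal/mol, as an estimate of the barrier at B3LYP-D3(BJ)/def2-SVP: no fewer than eight of ten counted steps lay within the allowance. With nothing added this step's barriers at B3LYP/def2-SVP and at B3LYP-D3(BJ)/def2-SVP lie 6.7 kcal/mol apart; once the median is added the distance is 0.1 kcal/mol (the sum: 2.9 kcal/mol): within the allowance. This step is not among the 102 steps counted.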